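`O=[C:6]1[CH2:2][C@H:1](c2ccc(Br)cc2)[O:7]1>>O=[C:6]=[O:7].Brc1ccc([CH:1]=[CH2:2])cc1`

`COC(=O)[C@H:1]1[CH2:2][C:6](=O)[O:7]1>>COC(=O)[CH:1]=[CH2:2].O=[C:6]=[O:7]`

The two reactions shown share their class: either one, taken from left to right as drawn, is a loss of carbon dioxide from a beta-lactone ([2+2] cycloreversion to an alkene).

Both reactions have one molecule on the left-hand side and two on the right-hand side. Each left-hand molecule is built on a four-membered lactone ring, and each right-hand side holds carbon dioxide and an alkene. The ring atoms are C1, C2, C6 and O7 in both reactions, and C6 also carries a carbonyl oxygen outside the ring. Two bonds break, C2-C6 and C1-O7, and the ring is gone on the right-hand side. C2-C1 rises to a double bond, the one of the alkene. O7-C6 rises to a double bond as well, and C6 with its two oxygens is the carbon dioxide. C1 is a stereocentre on the left-hand side and is none on the right-hand side. The one group that is changed stands on C1: a 4-bromophenyl ring in the 4-bromophenyl member, a methoxycarbonyl group in the methoxycarbonyl member. On both sides it is bonded directly to C1, an atom whose bonds change, while its bromine or its methoxy oxygen lies further off. The carbon dioxide carries no part of it.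

Lower means more negative or less positive, and a lower member is named only where the two differ by more than 1.0 kcal/mol; either member's reaction energy is a difference between the separate, relaxed molecules of the two sides: right-hand side less left-hand side; structures are not part of the comparison: reactants and products are those of B3LYP-D3(BJ)/def2-SVP, and so are the harmonic frequencies; neither the level nor the medium changes: each number is a reaction energy at B3LYP-D3(BJ)/def2-SVP in the gas phase; the conditions behind a free energy are an ideal gas at 1 atm for each molecule, and 298.15 K; both reactions split one molecule into two; the entropy gained with the new free motion enters only the free energy, with a minus sign.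

The 4-bromophenyl member has a reaction energy of -11.7 kcal/mol in electronic energy, the methoxycarbonyl member one of -13.9 kcal/mol; the difference comes to 2.2 kcal/mol, and the lower value belongs to the methoxycarbonyl member.

Taken in free energy, the reaction energy is -25.1 kcal/mol in the 4-bromophenyl member's case and -27.0 kcal/mol in the methoxycarbonyl member's: the methoxycarbonyl member is lower in reaction energy by 1.9 kcal/mol.

On paper, the methoxycarbonyl member's reaction forwards and the 4-bromophenyl member's backwards add up to an exchange, whose energy is the methoxycarbonyl member's reaction energy less the 4-bromophenyl member's.

The shifts from electronic energy to free energy are -13.4 kcal/mol (the 4-bromophenyl member) and -13.1 kcal/mol (the methoxycarbonyl member): the difference goes from -2.2 kcal/mol to -1.9 kcal/mol, a change of 0.3 kcal/mol.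

In this class, where 196 pairs of 106 reactions are counted, the median sizes are 13.7 kcal/mol for the shift of a reaction energy and 0.4 kcal/mol for the change of a difference; in eight pairs out of ten the change stays at 0.7 kcal/mol or less; a lower member can be named in electronic energy in 140 pairs: in free energy the same member is lower in 133, the other in none, and the call is too close in 7; that count includes this pair.

For one more pair from the class, the difference in electronic energy serves as the estimate in free energy, to within 0.7 kcal/mol eight times out of ten; of the 140 ranked pairs the ranking survives in 133; for a single reaction energy the median shift is 13.7 kcal/mol, two times the difference's 0.4 kcal/mol or more; the 0.7 kcal/mol reflects how the differences scatter, not how accurate the harmonic treatment is.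

Held against that rule, this pair's difference changes by 0.3 kcal/mol, within the rule's 0.7 kcal/mol; and the methoxycarbonyl member keeps the lower reaction energy from electronic energy to free energy.

How often such an estimate holds was counted on some computed cases of the class; for further cases it may hold less often.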